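The bonds to make and break in `COC(=O)c1cc[c:2]([O:6][C:8](C)=[S:3])cc1>>COC(=O)c1cc[c:2]([S:3][C:8](C)=[O:6])cc1` are C2-S3, which forms, and C2-O6, which breaks. In the same step, O6-C8 rises to a double bond and C8-S3 drops to a single bond. In the reactant, the ring carbon C2 carries O6, O6 is joined to C8, and C8 carries a methyl group and a double bond to S3. In the product, C2 carries S3, and C8 has its double bond to O6. The ester group on the ring stands outside these changes as drawn.

The step drawn here, read from left to right, is a 1,3 shift of an aryl group from oxygen to sulfur in O-aryl thiono compounds.

How high is the saddle point between these two structures? Unless something else is named, barriers are counted from the reactant at its lowest located minimum and given in electronic energy, in the gas phase, at ωB97M-V/def2-TZVP//B3LYP-D3(BJ)/def2-SVP. On that count, the calculation assigns the step a 41.9 kcal/mol barrier above the reactant at its lowest located minimum, in electronic energy at ωB97M-V/def2-TZVP//B3LYP-D3(BJ)/def2-SVP in the gas phase.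

From where else can the count begin? One molecule rearranges here, so the zero lies on that molecule. The minimum at the reactant end of the path is a starting point of its own. From it, the step has a 41.9 kcal/mol barrier above the minimum at the reactant end of the path, in electronic energy at ωB97M-V/def2-TZVP//B3LYP-D3(BJ)/def2-SVP in the gas phase.

What happens when the structures stay as they are and the method for the energy changes? With the saddle point and the minima on both sides kept as optimised at B3LYP-D3(BJ)/def2-SVP, the barrier in electronic energy above the reactant at its lowest located minimum in the gas phase comes to 40.1 kcal/mol at B3LYP-D3(BJ)/def2-SVP, 39.6 kcal/mol at B3LYP-D3(BJ)/6-31G(d), 38.0 kcal/mol at B3LYP-D3(BJ)/def2-TZVP, 38.6 kcal/mol at PBE0-D3(BJ)/def2-TZVP and 41.9 kcal/mol at ωB97M-V/def2-TZVP.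

How far does each of these levels stand from the level of the geometry? Take the same functional with a different basis set. With B3LYP-D3(BJ)/def2-SVP as the reference, B3LYP-D3(BJ)/6-31G(d)//B3LYP-D3(BJ)/def2-SVP moves the barrier, counted from the reactant at its lowest located minimum, by no more than 0.5 kcal/mol, in electronic energy in the gas phase: the two values count as about the same. A second basis set comes next. With B3LYP-D3(BJ)/def2-SVP as the reference, B3LYP-D3(BJ)/def2-TZVP//B3LYP-D3(BJ)/def2-SVP gives a barrier, counted from the reactant at its lowest located minimum, that is 2.1 kcal/mol lower, in electronic energy in the gas phase. Now the functional changes as well. With B3LYP-D3(BJ)/def2-SVP as the reference, PBE0-D3(BJ)/def2-TZVP//B3LYP-D3(BJ)/def2-SVP gives a barrier, counted from the reactant at its lowest located minimum, that is 1.5 kcal/mol lower, in electronic energy in the gas phase.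

What does a surrounding continuum do to the count? Two solvents appear here, each with two models. The barrier, counted from the reactant at its lowest located minimum, moves by 0.5 kcal/mol on the way from the gas phase into a conductor-like polarizable continuum model of acetonitrile, at B3LYP-D3(BJ)/def2-SVP, in electronic energy: the two values count as about the same. The second model of that solvent comes next. The barrier, counted from the reactant at its lowest located minimum, moves by 0.5 kcal/mol on the way from the gas phase into the SMD (solvation model based on density) continuum model of acetonitrile, at B3LYP-D3(BJ)/def2-SVP, in electronic energy: the two values count as about the same. Now the other solvent. The barrier, counted from the reactant at its lowest located minimum, moves by 0.3 kcal/mol on the way from the gas phase into a conductor-like polarizable continuum model of toluene, at B3LYP-D3(BJ)/def2-SVP, in electronic energy: the two values count as about the same. Its second model remains. The barrier, counted from the reactant at its lowest located minimum, moves by 0.2 kcal/mol on the way from the gas phase into the SMD (solvation model based on density) continuum model of toluene, at B3LYP-D3(BJ)/def2-SVP, in electronic energy: the two values count as about the same.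

Where does the step lead, once the aryl group stands on S3 in `COC(=O)c1ccc(SC(C)=O)cc1`?

The step shows a -11.5 kcal/mol reaction energy between the minima at the two ends of the path, in electronic energy at ωB97M-V/def2-TZVP//B3LYP-D3(BJ)/def2-SVP in the gas phase. It also shows a -10.7 kcal/mol reaction energy between the minima at the two ends of the path, in electronic energy at B3LYP-D3(BJ)/def2-SVP in the gas phase.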